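How high is the barrier of `CS(=O)(=O)[N:1]=[N+:2]=[N-:8].CCC[CH:4]=[CH2:7]>>CCC[C@H:4]1[N:1](S(C)(=O)=O)[N:2]=[N:8][CH2:7]1`, and how much does that number depend on the level of theory?

Let us begin with the bonds. Two new bonds have to be made, N1-C4 and N8-C7. N1 is the azide nitrogen that carries the methylsulfonyl group, and C4 is the alkene carbon that carries the propyl chain. N8 is the nitrogen at the other end of the azide, and C7 is the methylene end of the alkene. C4-C7 drops to a single bond, and N1-N2 drops to a single bond. In the product, N1, N2, N8, C7 and C4 make up a five-membered ring. As drawn, from left to right, this step is a 1,3-dipolar cycloaddition of an azide to an alkene.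

Between the two sides stands a saddle point, where the reacting atoms form a ring of five atoms. That saddle point and the minima on both sides were optimised at B3LYP-D3(BJ)/def2-SVP, and every other level here is a single point on those structures. This leaves three open questions. How high is the barrier at the level of the geometry? What do the other levels give? How far does each of them lie from that reference?

The level is B3LYP-D3(BJ)/def2-SVP in the gas phase, the energies are given in electronic energy and a barrier is counted from the separated molecules, unless something else is named. The reference for this saddle point is a barrier of 10.5 kcal/mol at B3LYP-D3(BJ)/def2-SVP in the gas phase, in electronic energy, above the separated molecules. Next comes a barrier of 18.0 kcal/mol at B3LYP/def2-SVP//B3LYP-D3(BJ)/def2-SVP in the gas phase, in electronic energy, above the separated molecules. A further single point yields a barrier of 14.5 kcal/mol at PBE0-D3(BJ)/def2-TZVP//B3LYP-D3(BJ)/def2-SVP in the gas phase, in electronic energy, above the separated molecules. The one after it brings a barrier of 20.3 kcal/mol at M06-2X/def2-TZVP//B3LYP-D3(BJ)/def2-SVP in the gas phase, in electronic energy, above the separated molecules. Two levels remain, and they share one functional on two basis sets. The first of this pair comes with a barrier of 15.9 kcal/mol at ωB97X-D/6-311+G(d,p)//B3LYP-D3(BJ)/def2-SVP in the gas phase, in electronic energy, above the separated molecules. Its partner gives a barrier of 19.6 kcal/mol at ωB97X-D/def2-TZVP//B3LYP-D3(BJ)/def2-SVP in the gas phase, in electronic energy, above the separated molecules.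

What about the step as a whole, from the separate reactants to the product? In the same order, the calculation starts with a reaction energy of -31.6 kcal/mol at B3LYP-D3(BJ)/def2-SVP in the gas phase, in electronic energy, between the separate, relaxed molecules of the two sides. Then stands a reaction energy of -22.5 kcal/mol at B3LYP/def2-SVP//B3LYP-D3(BJ)/def2-SVP in the gas phase, in electronic energy, between the separate, relaxed molecules of the two sides. The third entry is a reaction energy of -31.7 kcal/mol at PBE0-D3(BJ)/def2-TZVP//B3LYP-D3(BJ)/def2-SVP in the gas phase, in electronic energy, between the separate, relaxed molecules of the two sides. The fourth is a reaction energy of -29.3 kcal/mol at M06-2X/def2-TZVP//B3LYP-D3(BJ)/def2-SVP in the gas phase, in electronic energy, between the separate, relaxed molecules of the two sides. The pair that shares a functional has a reaction energy of -34.3 kcal/mol at ωB97X-D/6-311+G(d,p)//B3LYP-D3(BJ)/def2-SVP in the gas phase, in electronic energy, between the separate, relaxed molecules of the two sides. Its second member has a reaction energy of -29.2 kcal/mol at ωB97X-D/def2-TZVP//B3LYP-D3(BJ)/def2-SVP in the gas phase, in electronic energy, between the separate, relaxed molecules of the two sides.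

That leaves the third question, the distance of each barrier from the reference, level by level. With B3LYP-D3(BJ)/def2-SVP as the reference, B3LYP/def2-SVP//B3LYP-D3(BJ)/def2-SVP gives a barrier, counted from the separated molecules, that is 7.5 kcal/mol higher, in electronic energy in the gas phase. For the next single point, with B3LYP-D3(BJ)/def2-SVP as the reference, PBE0-D3(BJ)/def2-TZVP//B3LYP-D3(BJ)/def2-SVP gives a barrier, counted from the separated molecules, that is 4.0 kcal/mol higher, in electronic energy in the gas phase. Taking the one after it, with B3LYP-D3(BJ)/def2-SVP as the reference, M06-2X/def2-TZVP//B3LYP-D3(BJ)/def2-SVP gives a barrier, counted from the separated molecules, that is 9.8 kcal/mol higher, in electronic energy in the gas phase. Within the remaining pair, with B3LYP-D3(BJ)/def2-SVP as the reference, ωB97X-D/6-311+G(d,p)//B3LYP-D3(BJ)/def2-SVP gives a barrier, counted from the separated molecules, that is 5.4 kcal/mol higher, in electronic energy in the gas phase. For its partner, with B3LYP-D3(BJ)/def2-SVP as the reference, ωB97X-D/def2-TZVP//B3LYP-D3(BJ)/def2-SVP gives a barrier, counted from the separated molecules, that is 9.1 kcal/mol higher, in electronic energy in the gas phase.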